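The question asks which bonds change in the rearrangement `CC(C)(C)c1cccc[c:9]1[N+:5]#[C-:7]>>CC(C)(C)c1cccc[c:9]1[C:7]#[N:5]` and how high the barrier of that change stands.

C9-C7 forms and C9-N5 breaks, and these two changes make up the whole reaction. Every other bond stays as drawn. The benzene ring has six carbons on both sides of the arrow. The tert-butyl group keeps its place on the ring carbon beside C9.

On the left, the ring is joined through C9 to N5, and N5 is triple-bonded to C7, the terminal atom of the isocyano group. As drawn, N5 bears a formal positive charge and C7 a formal negative one. On the right, the ring is joined through C9 to C7, and C7 is triple-bonded to N5, which is now the terminal atom of the cyano group. Neither atom bears a formal charge there.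

The atoms are the same in both structures, so the reaction is an isomerisation: nothing leaves and nothing comes in. The chain C9, N5, C7 becomes the chain C9, C7, N5. Outside the ring, C9 has to exchange N5 for C7 as its partner. N5 and C7 stay bonded to each other throughout, so the two atoms in this exchange are neighbours: C7 lies two bonds from C9 on the left, and N5 lies two bonds from C9 on the right.

What remains to settle is the height of the barrier on the path from the left-hand structure to the right-hand one.

Energies are electronic, at B3LYP-D3(BJ)/def2-SVP; the barrier is counted from the minimum at the reactant end of the path; each number in a solvent rests on single points at the gas-phase geometries and is set against the gas phase; 0.5 kcal/mol or less counts as about the same. The calculation finds a barrier of 43.1 kcal/mol in the gas phase. With the conductor-like model, acetonitrile raises the barrier by 0.4 kcal/mol; toluene raises it by 0.3 kcal/mol: both count as about the same as in the gas phase. With SMD, acetonitrile lowers the barrier by 0.1 kcal/mol; toluene raises it by 0.1 kcal/mol: both count as about the same as in the gas phase. The conductor-like model and SMD lie within 0.5 kcal/mol of each other in the barrier, for each solvent. By charge is meant the IAO charge. C9 is the ring carbon beside the one bearing the tert-butyl group, N5 is the nitrogen and C7 the carbon of the isocyano group, and at these atoms C9-C7 forms and C9-N5 breaks. The labelled atoms bear about as much charge, whatever its sign, at the transition state as at the reactant end of the path. In every 100 steps computed alike whose labelled atoms bear about as much charge, signs aside, at the transition state, acetonitrile in the conductor-like model lowers the barrier in 55, raises it in 12 and leaves it about the same in 33: this step belongs to the 33 with about the same barrier; in SMD acetonitrile leaves this step's barrier about the same.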